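What could the forecaster see? It had the structures, the bonds that change, the level, the medium and the question. It had no energy, no length and no charge from the calculation. I start from the same place.

Here is the step: `C[C:6]1(C)[CH:4]=[C:7](c2ccc(Br)cc2)[CH:3]=[CH:8][S:1]1>>C[C:6](C)=[CH:4]/[C:7](c1ccc(Br)cc1)=[CH:3]\[CH:8]=[S:1]`.

I read the left side first. S1 is bonded to C6 and to C8. From C6 the chain of ring atoms runs through C4, C7 and C3 and ends at C8. The ring has six atoms. C6 is saturated and carries two methyl groups. C7 carries the bromophenyl group. C4-C7 and C3-C8 are the two double bonds of the ring. Now the right side. There is no ring left. C8 ends in a thiocarbonyl group with S1. At the other end of the chain, C6 still holds its two methyl groups.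

I fix the bookkeeping before going on. S1-C6 breaks. S1-C8, C6-C4 and C7-C3 each rise to a double bond. C4-C7 and C3-C8 each drop to a single bond.

The step drawn here, read from left to right, is a six-electron ring opening of a 2H-thiopyran, in which the bond from sulfur to the saturated ring carbon breaks, to an open-chain thiocarbonyl compound with a cis middle double bond.

Now the forecaster's reasoning, before any number. The forecaster reasoned that a carbon-sulfur double bond was weak beside the bonds it replaces. It expected the open form to lie above the ring. The forecaster argued that such a climb should make the transition state late. The forecaster pictured the breaking bond as already stretched there. The forecaster thought the two methyl groups on C6 should lower the barrier. The forecaster judged that the aryl group on C7 should matter only a little. The forecaster reasoned that carbon-sulfur single bonds start out long, so it expected a long S1-C6 separation at the saddle point. The forecaster concluded that the cost of the open form should weigh on the barrier.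

I turn to the calculation and take the breaking bond. The optimised ring has an S1-C6 distance of 1.86 Å at the reactant end of the path. The saddle point of the opening has an S1-C6 distance of 2.64 Å at the transition state. The forecast of 2.45 Å for S1-C6 is 0.19 Å shorter than the calculated value.

Next the energies. I want the price of the whole step, and then the price of reaching the saddle point. Unless something else is named, an energy here is an electronic energy at ωB97M-V/def2-TZVP on geometries from B3LYP-D3(BJ)/def2-SVP in the gas phase, and a barrier is counted from the reactant at its lowest located minimum. The step from ring to open chain comes with a 21.2 kcal/mol reaction energy in electronic energy between the separate, relaxed molecules of the two sides at ωB97M-V/def2-TZVP//B3LYP-D3(BJ)/def2-SVP in the gas phase.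

Now the barrier itself, the quantity this whole reading was aimed at. On the geometries optimised at B3LYP-D3(BJ)/def2-SVP, the saddle point's and those of the minima on both sides, the barrier in electronic energy above the reactant at its lowest located minimum in the gas phase comes to 23.6 kcal/mol at B3LYP-D3(BJ)/def2-SVP, 22.9 kcal/mol at B3LYP/6-31G(d), 23.7 kcal/mol at B3LYP-D3(BJ)/def2-TZVP, 28.5 kcal/mol at PBE0-D3(BJ)/def2-TZVP and 32.0 kcal/mol at ωB97M-V/def2-TZVP. The blind forecast of 30.0 kcal/mol for the barrier in electronic energy above the reactant at its lowest located minimum at ωB97M-V/def2-TZVP//B3LYP-D3(BJ)/def2-SVP in the gas phase lies 2.0 kcal/mol under the calculated value and counts as a hit.

The surroundings are the next thing to test. I take two continuum models, one for each solvent. Going from the gas phase to the SMD (solvation model based on density) continuum model of toluene at B3LYP-D3(BJ)/def2-SVP, in electronic energy, moves the barrier, counted from the reactant at its lowest located minimum, by 0.4 kcal/mol, which counts as about the same. Going from the gas phase to the SMD (solvation model based on density) continuum model of acetonitrile at B3LYP-D3(BJ)/def2-SVP, in electronic energy, moves the barrier, counted from the reactant at its lowest located minimum, by 0.8 kcal/mol, which counts as about the same.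

Back to the bonds. I want to know where the saddle point stands between ring and chain. The charges are IAO charges and the bond orders are of Wiberg's kind, in the IAO basis, at B3LYP-D3(BJ)/def2-SVP. The breaking bond keeps a bond order of 0.27 for S1-C6 at the transition state. The three bonds that end up double show a bond order of 1.54 for S1-C8, a bond order of 1.48 for C6-C4 and a bond order of 1.38 for C7-C3. The two that end up single show a bond order of 1.31 for C4-C7 and a bond order of 1.39 for C3-C8.

Sulfur is the atom I look at next. S1 has a charge of 0.16 e on S1 at the reactant end of the path, set beside a charge of -0.07 e on S1 at the transition state.

One number places the saddle point on the way from ring to chain. S1-C6 stands at 74% of its change in bond order. Then the form of the path. The path has a single stage. As for the position, the blind forecast that the transition state would be late holds: the saddle point is late.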